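`c1ccc(-c2cc[c:4]([N+:9]#[C-:2])cc2)nc1`

On C4, a carbon of the benzene ring, sits the isocyano group, with N9 bonded to the ring and C2 as the terminal atom of the group, in the reaction as drawn: `c1ccc(-c2cc[c:4]([N+:9]#[C-:2])cc2)nc1>>c1ccc(-c2cc[c:4]([C:2]#[N:9])cc2)nc1`. As drawn, from left to right, this step is a rearrangement of an isocyanide to a nitrile.

The molecule on the left is a phenylpyridine: a benzene ring and a pyridine ring joined by one carbon-carbon single bond. On the pyridine side, that link starts from the carbon next to the ring nitrogen. On the benzene side, counting round the six-membered ring from the linking carbon, C4 is the fourth atom, so the pyridine ring and the isocyano group stand para to each other. The two ring neighbours of C4 each bear one hydrogen and no substituent; C4 itself bears no hydrogen. The pyridine ring is four bonds away from C4 at its nearest point, counted through the benzene ring to the linking carbon and across to it, and none of its atoms is labelled.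

The formal charges as drawn lie in the isocyano group: plus on N9, minus on C2. N9 has two neighbours, C4 and C2. C2 has one neighbour, N9, joined to it by a triple bond. The rest of the molecule carries no formal charge.

Two bonds change, and one molecule stands on each side of the arrow, with the same atoms on both sides. C4-C2 forms. C4-N9 breaks. The triple bond between the two atoms of the group is drawn on both sides. What is new on the right is a nitrile: C4 now bears C2, C2 has the triple bond to N9 as its other link, and N9 is the terminal atom, with both formal charges gone.

Both barriers count from the reactant at its lowest located minimum, at B3LYP-D3(BJ)/def2-SVP, with geometries and harmonic frequencies of that level, as an ideal gas at 298.15 K and 1 atm; in this class one molecule passes through the saddle point. Added here are the changes in zero-point energy and thermal enthalpy and the entropy term, which is minus the temperature times the change in entropy. The barrier goes from 42.1 kcal/mol in electronic energy to 40.9 kcal/mol in free energy: by -1.2 kcal/mol. 192 reactions counted for the class: a median correction of -1.5 kcal/mol, four in five between -1.9 kcal/mol and -1.3 kcal/mol; here it lies over that range. A margin of 0.4 kcal/mol around the electronic barrier less 1.5 kcal/mol took in at least four in five of these reactions: keep it for a further reaction. For this reaction the median correction gives 40.6 kcal/mol, the computed barrier 40.9 kcal/mol: a gap of 0.3 kcal/mol, inside the margin; the margin is the longer of that range's two sides from the median, so a reaction beyond the end nearer the median can still lie inside it.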